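`Clc1cccc(-c2cccc[n:2]2)c1.C[C:3](=[O:4])[O:7][OH:8]`

Let me read the drawing. N2 is the ring nitrogen of a pyridine. The carbon next to N2 carries a benzene ring, and that ring bears a chlorine. The partner is a peracid. O8 is its terminal oxygen. O8 carries H8 and is joined to O7. O7 sits on C3. C3 also carries a methyl group and O4, the carbonyl oxygen. So the reacting atoms are N2 on one molecule and O4, C3, O7, O8 and H8 on the other.

I write the step down: `Clc1cccc(-c2cccc[n:2]2)c1.C[C:3](=[O:4])[O:7][OH:8]>>Clc1cccc(-c2cccc[n+:2]2[O-:8])c1.C[C:3]([OH:4])=[O:7]`. The step drawn here, read from left to right, is an oxidation of a pyridine at nitrogen to its N-oxide by a peracid.

Now I count bonds. Two bonds form, N2-O8 and H8-O4. Two bonds break, O8-H8 and O8-O7. O7-C3 rises to a double bond. C3-O4 drops to a single bond. O8 ends up on N2. H8 ends up on O4.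

What would one expect from the structures alone? The forecaster pictured N2 attacking O8 and pushing O7 off. It reasoned that everything would pass through a single concerted transition state. The forecaster reasoned that the aryl group next to N2 would weaken the nucleophile and raise the barrier. It thought that negative charge building on the acid fragment would pull H8 across to O4. So the shift of H8 should lag behind cleavage of O8-O7, and O8-O7 should change earlier than O8-H8. The forecaster judged that the transition state would be central.

Now the path, from the reactant end. Unless something else is named, an energy here is an electronic energy at B3LYP-D3(BJ)/def2-SVP in the gas phase and a barrier is counted from the complex of the two partners. The bond orders are of Wiberg's kind, in the IAO basis and the charges are IAO charges.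

I look at O8 and the three atoms around it, N2, H8 and O7. 3% of the way along the stretch of the path in which the bonds change, the electronic energy at B3LYP-D3(BJ)/def2-SVP in the gas phase lies 14.2 kcal/mol above the complex of the two partners; N2-O8 measures 2.19 Å (bond order 0.10), H8-O4 measures 1.75 Å (0.10), O8-H8 measures 0.99 Å (0.74), O8-O7 measures 1.51 Å (0.87).

I commit to these same atoms and go on to the top.

Where does the transition state lie? 49% of the stretch of the path in which the bonds change lies before the transition state.

The climb to it comes out in the calculation as a barrier of 32.5 kcal/mol at ωB97M-V/def2-TZVP//B3LYP-D3(BJ)/def2-SVP in the gas phase, in electronic energy, above the complex of the two partners. Next to that stands a barrier of 24.8 kcal/mol at B3LYP-D3(BJ)/def2-SVP in the gas phase, in electronic energy, above the complex of the two partners. The blind forecast of 20.0 kcal/mol for the barrier in electronic energy above the complex of the two partners at B3LYP-D3(BJ)/def2-SVP in the gas phase was 4.8 kcal/mol too low.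

How far have the bonds come at the top? The blind forecast that the transition state would be central does not hold: judged by how far the bond changes have come at the transition state, 32% on average (under 40% early, over 60% late), the transition state is early; the per cent of the stretch says where it lies on the way, which is another measure.

Do the bonds change in one go or one after the other? The blind forecast that the path would run in one stage holds: along the path the bonds change in one stage.

And O8-O7 against O8-H8? The forecast that O8-O7 would change before O8-H8 along the path holds: along the path O8-O7 changes before O8-H8. O8-O7 is half changed at 44% of the stretch of the path in which the bonds change, and O8-H8 is half changed at 86% of that stretch.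

Next I take H8 alone. Along the path H8-O4 and O8-H8 change together.

Then I return to O8 and its neighbours N2, H8 and O7. 99% of the way along the stretch of the path in which the bonds change, the electronic energy at B3LYP-D3(BJ)/def2-SVP in the gas phase lies 6.0 kcal/mol below the complex of the two partners; N2-O8 measures 1.39 Å (bond order 1.11), H8-O4 measures 1.02 Å (0.67), O8-H8 measures 1.53 Å (0.19), O8-O7 measures 2.31 Å (0.02).

The point at 99% of that stretch is not the path's end: its energy stands 23.6 kcal/mol above the minimum at the product end of the path. The calculation gives a -29.6 kcal/mol reaction energy at B3LYP-D3(BJ)/def2-SVP in the gas phase, in electronic energy, between the minima at the two ends of the path.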